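Look at the two structures, `CC(C)[C:9]1=[CH:5][C:1](C)(C)[S:3][CH:6]=[CH:2]1>>CC(C)/[C:9]([CH:5]=[C:1](C)C)=[CH:2]/[CH:6]=[S:3]`, and start with what sits on the atoms that matter. C1 is the saturated ring carbon: it carries two methyl groups and is bonded to S3. Its other ring neighbour is C5, a carbon with one hydrogen, double-bonded to C9, and C9 carries the isopropyl group. On its other side S3 is joined to C6, which is double-bonded to C2, and C2 closes the ring back to C9. What has to change? S3-C1 breaks. C1-C5 rises to a double bond, and so do S3-C6 and C9-C2, while C5-C9 and C2-C6 each drop to a single bond.

The step drawn here, read from left to right, is a six-electron ring opening of a 2H-thiopyran, in which the bond from sulfur to the saturated ring carbon breaks, to an open-chain thiocarbonyl compound with a cis middle double bond.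

The saddle point and the minima on both sides were optimised at B3LYP-D3(BJ)/def2-SVP, and every other level here is a single point on those geometries. So what is open? How high is the barrier, and how far does that number differ from level to level? And what about the energy of the product end? Before any number, one convention: barriers are counted from the reactant at its lowest located minimum; unless something else is named they are given in electronic energy, in the gas phase, at B3LYP-D3(BJ)/def2-SVP.

Take the shifts before the barriers, and begin with the dispersion term: at B3LYP-D3(BJ)/def2-SVP, in electronic energy, the D3(BJ) dispersion term moves the barrier, counted from the reactant at its lowest located minimum, by 0.0 kcal/mol, which counts as about the same. Now swap the basis set alone: set against B3LYP-D3(BJ)/def2-SVP, B3LYP-D3(BJ)/6-31G(d)//B3LYP-D3(BJ)/def2-SVP moves the barrier, counted from the reactant at its lowest located minimum, by 0.9 kcal/mol, which counts as about the same, both in electronic energy in the gas phase. Next comes a new functional together with a new basis set: set against B3LYP-D3(BJ)/def2-SVP, PBE0-D3(BJ)/def2-TZVP//B3LYP-D3(BJ)/def2-SVP raises the barrier, counted from the reactant at its lowest located minimum, by 4.9 kcal/mol, both in electronic energy in the gas phase. Two levels remain, and they share one functional. With the first of them, set against B3LYP-D3(BJ)/def2-SVP, ωB97X-D/6-311+G(d,p)//B3LYP-D3(BJ)/def2-SVP raises the barrier, counted from the reactant at its lowest located minimum, by 5.5 kcal/mol, both in electronic energy in the gas phase. With the second, set against B3LYP-D3(BJ)/def2-SVP, ωB97X-D/def2-SVP//B3LYP-D3(BJ)/def2-SVP raises the barrier, counted from the reactant at its lowest located minimum, by 6.0 kcal/mol, both in electronic energy in the gas phase.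

Now you can have the barriers themselves, in the same order. Level after level on the same structures (the saddle point and the minima on both sides, from B3LYP-D3(BJ)/def2-SVP), the barrier in electronic energy above the reactant at its lowest located minimum in the gas phase reads 22.4 kcal/mol at B3LYP-D3(BJ)/def2-SVP, 22.4 kcal/mol at B3LYP/def2-SVP, 21.5 kcal/mol at B3LYP-D3(BJ)/6-31G(d), 27.3 kcal/mol at PBE0-D3(BJ)/def2-TZVP, 27.9 kcal/mol at ωB97X-D/6-311+G(d,p) and 28.4 kcal/mol at ωB97X-D/def2-SVP.

What about the two ends of the path, taken in that order again? The level of the geometry has a reaction energy of 13.5 kcal/mol at B3LYP-D3(BJ)/def2-SVP in the gas phase, in electronic energy, between the reactant and the product, each at its lowest located minimum. The next two single points give a reaction energy of 11.1 kcal/mol at B3LYP/def2-SVP//B3LYP-D3(BJ)/def2-SVP in the gas phase, in electronic energy, between the reactant and the product, each at its lowest located minimum and a reaction energy of 11.0 kcal/mol at B3LYP-D3(BJ)/6-31G(d)//B3LYP-D3(BJ)/def2-SVP in the gas phase, in electronic energy, between the reactant and the product, each at its lowest located minimum. Then comes a reaction energy of 17.5 kcal/mol at PBE0-D3(BJ)/def2-TZVP//B3LYP-D3(BJ)/def2-SVP in the gas phase, in electronic energy, between the reactant and the product, each at its lowest located minimum. The last two levels have a reaction energy of 14.1 kcal/mol at ωB97X-D/6-311+G(d,p)//B3LYP-D3(BJ)/def2-SVP in the gas phase, in electronic energy, between the reactant and the product, each at its lowest located minimum and a reaction energy of 16.1 kcal/mol at ωB97X-D/def2-SVP//B3LYP-D3(BJ)/def2-SVP in the gas phase, in electronic energy, between the reactant and the product, each at its lowest located minimum.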